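Which bonds change when this diazo ester meets a chloroalkyne, and how far does the computed barrier shift?

Start with the groups on the reacting atoms in `CC[C:6](C(=O)OC)=[N+:9]=[N-:1].Cl[C:2]#[CH:8]>>CC[C@@:6]1(C(=O)OC)[N:9]=[N:1][CH:8]=[C:2]1Cl`. The step drawn here, read from left to right, is a 1,3-dipolar cycloaddition of a diazo compound to an alkyne.

In `CC[C:6](=[N+:9]=[N-:1])C(=O)OC`, the diazo carbon C6 carries an ethyl group and a methyl ester group. C6 is double-bonded to the inner nitrogen N9, which is bonded in turn to the terminal nitrogen N1. N9 bears the formal positive charge and N1 the formal negative charge. In `[CH:8]#[C:2]Cl`, the triple bond joins C2, which carries the chlorine, to C8, which carries the hydrogen.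

Two bonds form: C6-C2 links the diazo carbon to the chlorine-bearing carbon, and N1-C8 links the terminal nitrogen to the hydrogen-bearing carbon. C6-N9 drops to a single bond, and C2-C8 drops to a double bond. In `CC[C@@:6]1(C(=O)OC)[N:9]=[N:1][CH:8]=[C:2]1Cl` the formal charges are gone, and the chlorine sits on a ring carbon next to C6. C6 now holds four different groups and is drawn as a single stereocentre.

The geometries are those optimised in the gas phase, and a solvent model enters by single-point energies on them; as its zero a barrier has the separated molecules; one level serves throughout, B3LYP-D3(BJ)/def2-SVP, and the energies are electronic. From the gas phase to a conductor-like polarizable continuum model of toluene this step's barrier goes from 13.0 kcal/mol to 13.6 kcal/mol, a shift of +0.6 kcal/mol with the change of medium. Looking at all 739 counted steps of this class, the shift of the barrier has +1.0 kcal/mol as its median and +0.1 kcal/mol to +1.7 kcal/mol as the span of eight in ten; this step belongs to those counted and lies within that span. Should a further step of the class come up, the barrier in the gas phase plus 1.0 kcal/mol serves as the estimate of the one in the conductor-like model of toluene, plus or minus 0.9 kcal/mol, the farthest that the span runs from its median; the margin speaks of the shift alone and leaves open whether the continuum model is right; at 0.9 kcal/mol the margin is over half of the median's 1.0 kcal/mol: the rule says which way the barrier shifts rather than how far. This step's barrier by the rule is 13.0 kcal/mol plus 1.0 kcal/mol, which is 14.0 kcal/mol; the calculation in the conductor-like model of toluene gives 13.6 kcal/mol; the two lie 0.4 kcal/mol apart, inside the margin; without the 1.0 kcal/mol of the rule the gap is 0.6 kcal/mol.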